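Here is the molecule as drawn, to keep beside this note: `N#C[C@@H:3]1CC[CH2:1][N:2]1[C:6](/[C:5](=C/C(=O)N1Cc2ccccc2C1)[NH2:4])=[O:8]`. A neural network potential named OrbMol v2 supplied both energies and geometries. Start at the far end, at the benzene ring fused onto the isoindoline, whose ring nitrogen carries a carbonyl group. That carbonyl is attached to an alkene carbon bearing its own hydrogen, and the alkene runs on to C5. C5 carries the amino group on N4, and H4 is one of the hydrogens on that nitrogen. From C5 a single bond leads to C6, the second carbonyl carbon of the molecule, with O8 on it. C6-N2 comes next, and N2 is the nitrogen of a pyrrolidine ring. Two ring carbons flank N2: C1, a methylene, and C3, which bears the nitrile and is a stereocentre. No bond forms or breaks: this is a turn around the bond from carbon to nitrogen in a tertiary amide. The part that turns is C6-N2, with O8 and C5 on its carbon end and C1 and C3 on its nitrogen end.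

The drawing leaves several things open. Which ring carbon sits on the side of O8 at each end of the turn? What happens at N2 while the ring swings: does it stay as drawn, or fold? Does C6-N2 stretch, and what does C6-O8 do meanwhile? Does H4 come toward N2 on the way up? Does the alkene group on C5 stay still while the amide turns? And what does the whole motion cost?

Shape first. C1 and C3 trade places: C1 is on the side of O8 in the starting form, C3 in the final form. At the top of the barrier both groups on N2 lean toward O8, one on each face of the carbonyl plane. The torsion O8-C6-N2-C1 reads 58° at the top of the barrier, against about -5° in the starting form and about 165° in the final form. The dihedral angle O8-C6-N2-C3 reads -66° at the top of the barrier, against about -160° in the starting form and about 5° in the final form. C6-N2 passes from 1.36 Å in the starting form to 1.44 Å at the top of the barrier and to 1.36 Å in the final form. In the starting form the total of the bond angles around N2 is 356°, at the top of the barrier about 335°, in the final form 357°. C6-O8 passes from 1.22 Å in the starting form to 1.20 Å at the top of the barrier and to 1.22 Å in the final form. C6-C5 is 1.51 Å in the starting form, 1.50 Å at the top of the barrier and 1.51 Å in the final form. The distance H4···N2 runs from 2.8 Å in the starting form to 2.2 Å at the top of the barrier and to 2.9 Å in the final form. The group joined through C6-C5 turns as well. At the top of the barrier the departure from flat about C6-C5 comes to about 0°; it is about 45° in the starting form and about 60° in the final form.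

Now the energies. The measure is gas-phase electronic energy, from the starting form, save where noted. The turn costs a 14.0 kcal/mol barrier in electronic energy. The path was traced from a single starting conformer. The step ends 1.3 kcal/mol above its start in electronic energy. The same climb carries a barrier of 13.7 kcal/mol in free energy (298 K, one atmosphere, low modes after Grimme). In free energy at 298 K, the end minus the start is 0.5 kcal/mol. OrbMol v2 aims to copy ωB97M-V in def2-TZVPD. The molecule also faces a barrier of 12.7 kcal/mol in electronic energy for the way back. Only one of the two ways over the top was computed.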